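Notes on one step, for later. What the forecaster had: the drawn structures, the bonds that change, the level, the medium and the question asked. What it lacked: any number from the calculation. The step as drawn is `F[C:1]([CH:7]=[CH2:6])=[CH2:2].Fc1cccc(C[CH:8]=[O:4])c1>>Fc1cccc(C[C@@H:8]2[CH2:2][C:1](F)=[CH:7][CH2:6][O:4]2)c1`.

The step drawn here, read from left to right, is a hetero-Diels-Alder reaction of a diene with a heterodienophile.

Partner A is `[CH2:6]=[CH:7][C:1](=[CH2:2])F`, which bears C1, C2, C6 and C7, and partner B is `[O:4]=[CH:8]Cc1cccc(F)c1`, which bears O4 and C8.

Reading the drawing atom by atom: in partner A, C1 carries the fluorine and is double-bonded to C2, and C7 is double-bonded to the terminal carbon C6. In partner B, C8 is the aldehyde carbon, double-bonded to O4, and a methylene links it to a benzene ring with a fluorine in the meta position. Two bonds form, C2-C8 and C6-O4. They close a six-membered ring of C8, C2, C1, C7, C6 and O4. In the drawn product C1-C7 rises to a double bond, C2-C1 and C7-C6 drop to a single bond, and C8-O4 drops to a single bond.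

The forecaster judged that the aldehyde had no activation from a Lewis acid or a strongly withdrawing group. It reasoned that the benzyl substituent and the meta fluorine would do little to the carbonyl. The forecaster thought that the fluorine on C1 would sharpen the polarity of the diene without making it a strong donor. With an ordinary carbonyl as partner the frontier gap should be fairly wide. The barrier should then stand above that of a carbon-carbon cycloaddition of an activated alkene. For the lengths, the forecaster reasoned that C8 would be the electrophilic end of the carbonyl and that C2 would be the nucleophilic end of the diene. It expected C2-C8 to be more advanced than C6-O4 at the transition state. The carbon-oxygen distance should therefore exceed the carbon-carbon distance there. The forecaster inferred that an exothermic step with that barrier would have a central transition state.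

Now the calculation, starting from geometry. The path has a single stage, and the saddle point carries a single imaginary frequency of 540i cm-1. The reacting atoms form a ring of six atoms there, in an endo arrangement. Of the stretching of the two forming bonds in the imaginary mode, C2-C8 makes up 60%.

Take the carbon-carbon contact: the optimised structure has C2-C8 measuring 2.05 Å at the transition state. The forecast of 2.05 Å for C2-C8 came out exactly right, which counts as a hit. Over at the oxygen end, the saddle point has C6-O4 measuring 2.02 Å. The forecast of 2.35 Å for C6-O4 came out 0.33 Å too long. For scale, the path closes with C2-C8 measuring 1.54 Å at the product end of the path and C6-O4 measuring 1.41 Å.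

Distances are one measure of a bond, and bond orders are another. The bond orders are of Wiberg's kind, in the IAO basis and the charges are IAO charges, at B3LYP-D3(BJ)/def2-SVP. The bond order of C2-C8 at the transition state, 0.47, is larger than that of C6-O4, 0.36. The other bonds of the ring are on the move as well. Inside partner A the saddle point shows C1-C7 with a bond order of 1.37 at the transition state, C2-C1 with a bond order of 1.37 and C7-C6 with a bond order of 1.48. Inside partner B stands C8-O4 with a bond order of 1.44.

Charges next, each atom with its two values side by side. The carbonyl carbon shows a charge of 0.28 e on C8 at the reactant end of the path and a charge of 0.18 e on C8 at the transition state. The oxygen shows a charge of -0.38 e on O4 at the reactant end of the path and a charge of -0.45 e on O4 at the transition state. One end of the diene has a charge of -0.35 e on C2 at the reactant end of the path and a charge of -0.34 e on C2 at the transition state. The other end has a charge of -0.27 e on C6 at the reactant end of the path and a charge of -0.12 e on C6 at the transition state.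

How far have the two forming bonds come? C2-C8 has made 48% of its change in bond order, and C6-O4 has made 36% of its change in bond order. The two forming bonds have made 42% of their change in bond order on average, with a synchronicity of 0.86 at the transition state. The blind forecast that the transition state would be central holds: this is a central transition state.

Energies last. The level is ωB97X-D/def2-TZVP//B3LYP-D3(BJ)/def2-SVP in the gas phase, the energies are given in electronic energy and a barrier is counted from the separated molecules, unless something else is named. For the whole step the calculation gives a reaction energy that comes to -27.3 kcal/mol between the separate, relaxed molecules of the two sides, in electronic energy at ωB97X-D/def2-TZVP//B3LYP-D3(BJ)/def2-SVP in the gas phase.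

Two side checks on the medium come next. At B3LYP-D3(BJ)/def2-SVP, in electronic energy, the SMD (solvation model based on density) continuum model of acetonitrile in place of the gas phase raises the barrier, counted from the separated molecules, by 1.3 kcal/mol. At B3LYP-D3(BJ)/def2-SVP, in electronic energy, the SMD (solvation model based on density) continuum model of toluene in place of the gas phase moves the barrier, counted from the separated molecules, by 0.9 kcal/mol: the two values count as about the same.

Then the barrier itself, across functionals and basis sets. One set of structures, the saddle point and the minima on both sides as optimised at B3LYP-D3(BJ)/def2-SVP, gives a barrier in electronic energy above the separated molecules in the gas phase of 16.3 kcal/mol at B3LYP-D3(BJ)/def2-SVP, 15.4 kcal/mol at B3LYP-D3(BJ)/6-31G(d), 21.1 kcal/mol at B3LYP-D3(BJ)/def2-TZVP, 14.3 kcal/mol at PBE0-D3(BJ)/def2-SVP and 23.7 kcal/mol at ωB97X-D/def2-TZVP. The blind forecast of 27.0 kcal/mol for the barrier in electronic energy above the separated molecules at ωB97X-D/def2-TZVP//B3LYP-D3(BJ)/def2-SVP in the gas phase came out 3.3 kcal/mol too high.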